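How does the step `FC(F)(F)[C:8]1=[C:3](c2ccccc2Cl)[CH2:4][C:1](=[O:6])[CH2:5]1>>[O+:6]#[C-:1].FC(F)(F)[C:8]([C:3](c1ccccc1Cl)=[CH2:4])=[CH2:5]` run, and how high is its barrier?

Start with the bonds at C1, the carbonyl carbon: C4-C1 and C5-C1 break in this step. These are the two bonds that break, and no bond forms between atoms that were unconnected in the reactant. Everything else is a change of bond order between atoms that stay joined.

To see those changes, walk around the ring of `[O:6]=[C:1]1[CH2:4][C:3](c2ccccc2Cl)=[C:8](C(F)(F)F)[CH2:5]1`: C1, C4, C3, C8, C5 and back to C1, a five-membered ring. Its one carbon-carbon double bond is C3-C8. C3 carries the chlorophenyl group and C8 carries the trifluoromethyl group, while C4 and C5 are the two methylene carbons that link this double bond to C1.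

Now take C1 out of the ring. C4 keeps its link to C3, C5 keeps its link to C8, and each methylene carbon has lost one bond and has a valence to fill. The old double bond in the middle of the chain supplies what they need: C4-C3 rises to a double bond, C8-C5 rises to a double bond, and C3-C8 drops to a single bond. The chain C4, C3, C8, C5 thus becomes the diene `[CH2:4]=[C:3]([C:8](=[CH2:5])C(F)(F)F)c1ccccc1Cl`, with its two substituents on the inner carbons and C4 and C5 as its methylene ends. Each methylene carbon carries two hydrogens in the reactant and in the diene alike, and the bonds to the two substituents stay as they are.

The carbonyl group leaves as carbon monoxide, `[C-:1]#[O+:6]`. C1 and O6 share a double bond in the reactant and a triple bond in this product, which is drawn with a formal negative charge on C1 and a formal positive charge on O6. One cyclic molecule has become two molecules.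

What does it cost to pull C1 out of the ring?

No structure was relaxed in a solvent: each number there rests on single points at the gas-phase geometries and is set against the gas phase; energies are electronic, at B3LYP-D3(BJ)/def2-SVP, the barrier counted from the minimum at the reactant end of the path; 0.5 kcal/mol or less counts as about the same. The calculation gives this step a barrier of 55.4 kcal/mol in the gas phase. Acetonitrile raises the barrier by 1.5 kcal/mol in the conductor-like model and raises it by 3.5 kcal/mol in SMD. Toluene raises the barrier by 0.9 kcal/mol in the conductor-like model and raises it by 3.1 kcal/mol in SMD. Acetonitrile leaves the barrier 0.6 kcal/mol above where toluene leaves it, both in the conductor-like model. Charges are IAO charges. The labelled atoms are the carbonyl carbon C1, its oxygen O6, the methylene carbons C4 and C5, and the alkene carbons C3 and C8: at them C4-C1 and C5-C1 break, C4-C3 and C8-C5 rise to double bonds, C3-C8 drops to a single bond, and C1-O6 goes from the double bond of the reactant to the triple bond of carbon monoxide. Signs aside, the labelled atoms bear 0.44 e less charge at the transition state than at the reactant end of the path. Take 100 steps computed alike whose labelled atoms bear over 0.10 e less charge, signs aside, at the transition state: acetonitrile in the conductor-like model lowers the barrier in 31 of them, leaves it about the same in 35 and raises it in 34; this step is among the 34 with the higher barrier; in SMD acetonitrile raises this step's barrier.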